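Let us begin at the reactant end of the path, before any bond has started to change. On the board you have `CC(=O)[N-:2]/[N+:7](C)=[N:4]/C.COC[CH:9]=[CH2:1]>>COC[C@H:9]1[N:4](C)[N:7](C)[N:2](C(C)=O)[CH2:1]1`. The step drawn here, read from left to right, is a 1,3-dipolar cycloaddition of an azimine to an alkene.

What are the two molecules? On the left stands the azimine `CC(=O)[N-:2]/[N+:7](C)=[N:4]/C`, a chain of three nitrogens, and beside it the alkene `COC[CH:9]=[CH2:1]`. Walk along the chain with me. N2 is one end: it carries the formal negative charge and an acetyl group, so its neighbour outside the chain is a carbonyl carbon. N7 is the middle atom: it carries the formal positive charge and a methyl group. N4 is the other end: it carries a methyl group and is drawn with a double bond to N7. Between N2 and N7 the drawing has a single bond.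

Now the alkene. Which atoms carry its double bond? C9 and C1. C1 is a bare methylene end with two hydrogens. C9 has one hydrogen and a methoxymethyl group: a methylene carbon next to C9, then the ether oxygen, then a methyl group. So one carbon separates the ether oxygen from C9, and C1 bears no substituent at all.

What has to happen to reach the right-hand side? Look at the product `COC[C@H:9]1[N:4](C)[N:7](C)[N:2](C(C)=O)[CH2:1]1`. Two bonds form, N4-C9 and N2-C1. Each end of the nitrogen chain takes one alkene carbon: N4, with its methyl group, takes C9, which bears the methoxymethyl group, and N2, with its acetyl group, takes the methylene end C1. N4-N7 drops to a single bond. C9-C1 drops to a single bond. The formal charges on N2 and N7 are gone, and all three nitrogens are neutral in the product as drawn.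

How big is the new ring? Count it in the product: five atoms, three nitrogens and two carbons. Go round it by label: C9, N4, N7, N2, C1, and back to C9. Each ring atom keeps the group it brought along, and C9 is drawn as a stereocentre. The transition state on this path has the exo shape.

At B3LYP-D3(BJ)/def2-SVP in the gas phase: electronic energies, counted from the complex of the two partners; a bond's progress is the share made of its change in Wiberg bond order between the path's two ends. 11.1 kcal/mol up to the saddle point, -32.8 kcal/mol from end to end of the path. The saddle point has N4-C9 at 2.13 Å (bond order 0.38) and N2-C1 at 2.13 Å (bond order 0.35). At the saddle point the two forming bonds have come 37% of their way on the mean; its class, 45 steps computed alike, has a median of 39%, with eight of ten from 35% to 41%: this step lies inside that span. These steps split at their median reaction energy, -26.9 kcal/mol: the more downhill half has its saddle points at a median of 38%, the other half at 40%: in this class the bonds have come less far at the saddle points of the more downhill steps; this step is of the more downhill half. Its class beside two others computed alike, in the order of their median reaction energies; each gives that median and the median of how far the bonds have come at the saddle points: 222 steps of the kind a diimide reduction of an alkene: -71.4 kcal/mol, 21%; this step's own class, 45 steps: -26.9 kcal/mol, 39%; 49 steps of the kind a loss of carbon monoxide from a pyrrole-2,3-dione to an imidoylketene: +39.7 kcal/mol, 75%. A next step of this step's class has 4 points to allow for around the class's median: eight of ten or more of its steps keep within that; less far the more downhill that next step is. At the more reliable ωB97M-V/def2-TZVP the median reaction energy for the loss of carbon monoxide from a pyrrole-2,3-dione to an imidoylketene would be about +31 kcal/mol in place of +39.7 kcal/mol.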